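Two bonds have to be made and two broken in `N1=[C:7]([CH3:1])[CH2:4]1.N#C[CH:8]=[O:6]>>N#C[CH:8]([OH:6])[CH2:4]N=[C:7]=[CH2:1]`: C4-C8 and O6-H1 form, C4-C7 and C1-H1 break. In this step a carbon-carbon bond forms, a hydrogen-oxygen bond forms, a carbon-carbon bond breaks, a carbon-hydrogen bond breaks, a carbon-carbon single bond becomes a double bond and a carbon-oxygen double bond becomes a single bond; the steps of its class, steps that start from two molecules, taken from a public data set and computed anew, all share this pattern of bonds between the same elements. The sorting looks at the changing bonds and at which of them share an atom, at nothing beyond in the molecules; the members hold up to 10 non-hydrogen atoms.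

One molecule is a three-membered ring of nitrogen, C4 and C7. C7 carries the methyl group whose carbon is C1, and it is joined to the ring nitrogen by a double bond; C4 is the ring methylene, bonded to that nitrogen and to C7. The other molecule is an aldehyde: C8 bears one hydrogen and a cyano group and is doubly bonded to O6. The bond C4-C7 that is lost belongs to the three-membered ring, and H1 is one of the three hydrogens of the methyl group. The new bond C4-C8 joins the ring methylene to the carbonyl carbon, and the new bond O6-H1 joins the carbonyl oxygen to that methyl hydrogen. At the saddle point the reacting atoms C1, H1, O6, C8, C4 and C7 form a ring of six atoms. The product is an open chain. In it C8-O6 drops to a single bond, and O6 is a hydroxyl oxygen on C8. C4 links C8 to the nitrogen, and C1-C7 rises to a double bond, which leaves C7 doubly bonded to both the nitrogen and the terminal methylene C1.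

In this class two molecules meet at the saddle point; its barriers here are measured from the separated molecules, at B3LYP-D3(BJ)/def2-SVP, on that level's own geometries and harmonic frequencies, each gas ideal at 1 atm, 298.15 K. Three terms lead from the electronic barrier to the free energy of activation: zero-point energy, thermal enthalpy, and minus the temperature times the entropy, each as a change. +11.1 kcal/mol: that is the correction of this step, whose barrier is 40.5 kcal/mol in electronic energy and 51.6 kcal/mol in free energy. At the saddle point the two partners travel and tumble as one body; the free motion that is lost shows in the entropy term, +13.1 kcal/mol by itself. The class is counted over 48 steps: their median correction is +10.3 kcal/mol, and four in five of them fall between +8.5 kcal/mol and +12.5 kcal/mol; the step told here lies inside that range. To estimate a further step of this class, add 10.3 kcal/mol to its electronic barrier and expect to be within 2.2 kcal/mol, as for at least four in five counted steps. Applied here the rule yields 50.8 kcal/mol, the calculation 51.6 kcal/mol; that leaves 0.8 kcal/mol, which is inside the margin.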